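Two bonds have to be made in `C[CH:8]=[N+:2]=[N-:6].C[C:9]#[C:4]C1CCC1>>C[C@@H:8]1[N:2]=[N:6][C:9](C)=[C:4]1C1CCC1`: C8-C4 and N6-C9. No drawn bond is lost outright. C8-N2 drops to a single bond, and C4-C9 drops to a double bond. Now the partners. C8 is the diazo carbon and carries a methyl group and a hydrogen. C4 is the alkyne carbon that bears the cyclobutane ring, and C9 is the alkyne carbon that bears the other methyl group. With both new bonds in place, C8, N2, N6, C9 and C4 make up the five-membered ring of `C[C:9]1=[C:4](C2CCC2)[C@H:8](C)[N:2]=[N:6]1`, and C8 is now a saturated carbon. As drawn, from left to right, this step is a 1,3-dipolar cycloaddition of a diazo compound to an alkyne.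

The calculation locates the saddle point, where the reacting atoms form a ring of five atoms, and the minima on both sides, all optimised at B3LYP-D3(BJ)/def2-SVP. Every other level here is a single point on those geometries. That leaves me with plain questions. How high is the barrier, where does the product lie relative to the starting pair, and how far apart are those numbers from level to level? Unless the sentence names something else, read every energy as electronic energy at B3LYP-D3(BJ)/def2-SVP in the gas phase and every barrier as measured from the separated molecules.

I start with the level of the geometries themselves. There the calculation shows a barrier that comes to 13.3 kcal/mol in electronic energy above the separated molecules at B3LYP-D3(BJ)/def2-SVP in the gas phase. The whole step comes with a reaction energy of -54.1 kcal/mol in electronic energy between the separate, relaxed molecules of the two sides at B3LYP-D3(BJ)/def2-SVP in the gas phase.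

Next I keep the functional and change the basis set, which brings in B3LYP-D3(BJ)/def2-TZVP. This single point comes out with a barrier that comes to 15.4 kcal/mol in electronic energy above the separated molecules at B3LYP-D3(BJ)/def2-TZVP//B3LYP-D3(BJ)/def2-SVP in the gas phase. For the whole step it has a reaction energy of -49.5 kcal/mol in electronic energy between the separate, relaxed molecules of the two sides at B3LYP-D3(BJ)/def2-TZVP//B3LYP-D3(BJ)/def2-SVP in the gas phase. In electronic energy in the gas phase, the change from B3LYP-D3(BJ)/def2-SVP to B3LYP-D3(BJ)/def2-TZVP//B3LYP-D3(BJ)/def2-SVP raises the barrier, counted from the separated molecules, by 2.1 kcal/mol.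

Finally I change functional and basis set at once, which brings in M06-2X/6-311+G(d,p). This single point shows a barrier that comes to 15.9 kcal/mol in electronic energy above the separated molecules at M06-2X/6-311+G(d,p)//B3LYP-D3(BJ)/def2-SVP in the gas phase. The whole step carries a reaction energy of -55.5 kcal/mol in electronic energy between the separate, relaxed molecules of the two sides at M06-2X/6-311+G(d,p)//B3LYP-D3(BJ)/def2-SVP in the gas phase. In electronic energy in the gas phase, the change from B3LYP-D3(BJ)/def2-SVP to M06-2X/6-311+G(d,p)//B3LYP-D3(BJ)/def2-SVP raises the barrier, counted from the separated molecules, by 2.6 kcal/mol.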